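`O=[c:7]1[o:5][c:2](-c2ccc(-c3cccc(Cl)c3)s2)[n:4][s:9]1`

Step notes, starting with what hangs on the reacting atoms: C2 carries a thiophene ring, bonded through a carbon next to the thiophene sulfur, and C7 carries a carbonyl oxygen outside the ring. The other carbon next to the thiophene sulfur bears a phenyl ring, and that phenyl ring has a chlorine meta to the link. The reaction as drawn: `O=[c:7]1[o:5][c:2](-c2ccc(-c3cccc(Cl)c3)s2)[n:4][s:9]1>>O=[C:7]=[O:5].Clc1cccc(-c2ccc([C:2]#[N+:4][S-:9])s2)c1`. As drawn, from left to right, this step is a loss of carbon dioxide from a 1,3,4-oxathiazol-2-one to a nitrile sulfide.

The reactant is a neutral molecule of three linked rings: a five-membered heterocycle, the thiophene and the chlorophenyl ring. Round the heterocycle, C7 is bonded to O5, O5 to C2, C2 to N4, N4 to S9, and S9 back to C7. The product side holds two molecules. One is carbon dioxide, with C7 at its centre and O5 and the carbonyl oxygen as its two ends. The other is the nitrile sulfide, which has the thiophene and chlorophenyl rings at one end and an open chain of C2, N4 and S9 at the other. In that chain C2 has the thiophene carbon and N4 as its neighbours, N4 has a positive formal charge, and S9 is the terminal atom with a negative formal charge. Two bonds break: C2-O5 and S9-C7. No pair of atoms that stands apart in the reactant is bonded on the product side. C7-O5 is drawn as a single bond in the heterocycle and as a double bond in carbon dioxide. C2-N4 is drawn as a triple bond in the nitrile sulfide.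

Both levels are run on one set of geometries, from B3LYP-D3(BJ)/def2-SVP; electronic energies in the gas phase are used throughout; a reaction energy is the difference between the separate, relaxed molecules of the two sides. This step's reaction energy reads 13.3 kcal/mol at B3LYP-D3(BJ)/def2-SVP and 22.2 kcal/mol at ωB97M-V/def2-TZVP; the shift is +8.9 kcal/mol. In this class, with 261 steps counted, the median shift is +7.5 kcal/mol, with eight of ten between +6.1 kcal/mol and +9.0 kcal/mol; this step, one of those counted, lies inside that span. As to a further step of the class, the class's rule gives that step's reaction energy at ωB97M-V/def2-TZVP as the one at B3LYP-D3(BJ)/def2-SVP plus 7.5 kcal/mol; 1.5 kcal/mol is the margin, that span's farthest reach from its median; the margin tells how well the one level can stand in for the other in this class, not how accurate either is. Worked on this step, 13.3 kcal/mol plus 7.5 kcal/mol makes 20.8 kcal/mol; at ωB97M-V/def2-TZVP the calculation gives 22.2 kcal/mol; the difference, 1.4 kcal/mol, is inside the margin.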